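`CC(C)c1ccc(NC(=O)c2cccc(-c3n[n:5]([C@@H:8]4[CH2:1][CH2:4][CH2:2][N:6]([C:7](=O)[CH3:3])[CH2:9]4)c4ncnc(N)c34)c2)cc1`

A: Every bond stays in place across this step. The acetyl group keeps C7 on N6, the fused bicyclic group with its amino group stays on C8 through N5, and the benzene ring carrying the anilide arm stays on that fused group. Here is the molecule: `CC(C)c1ccc(NC(=O)c2cccc(-c3n[n:5]([C@@H:8]4[CH2:1][CH2:4][CH2:2][N:6]([C:7](=O)[CH3:3])[CH2:9]4)c4ncnc(N)c34)c2)cc1`.

B: And what moves?

A: The ring C2-C4-C1-C8-C9-N6 moves, with the acetyl group riding on N6. What happens here is a piperidine ring leaving its chair.

B: Where does the fused group sit at the start?

A: N5 on C8 is axial in the starting chair.

B: Who supplied the numbers?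

A: OrbMol v2, a neural network potential, gave the geometries and energies. Tell me first the forecast made from the drawing alone.

B: The forecaster read the ring as a saturated one whose nitrogen N6 was flattened by amide conjugation with the acetyl group, and took cyclohexane as the baseline. The forecaster reasoned that N6, carrying no axial hydrogen and already tolerating flattened torsions around C9 and C2, would trim both the barrier and the end energy a little. The forecaster judged the group on C8 to be only modestly strained at the start, with a single serious syn-axial contact, to the axial hydrogen on C4, plus gauche contacts with ring carbons. Leaving the chair, the forecaster thought, would release part of that strain, as the group could swing to a pseudo-equatorial or isoclinal position in the twist-boat. Against this, the forecaster weighed a gas-phase attraction between the aromatic face or ring nitrogens and the acetyl group or ring hydrogens, which would be partly lost. The forecaster let the acetyl group ride along and gave the distant anilide arm no role. The forecaster therefore committed to a barrier a little below that of cyclohexane and a modest positive end energy.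

A: Now the calculation. What path did the ring take?

B: From the chair the ring goes over to a boat-like form. The potential was trained to reproduce ωB97M-V/def2-TZVPD.

A: What did that path cost?

B: Read electronic energy, gas phase, counted from the starting minimum. The ring makes a climb of 10.2 kcal/mol to the saddle point. Only one starting conformer was followed. The forecast of 9.0 kcal/mol for the barrier was 1.2 kcal/mol too low.

A: And the end of the step?

B: Counted from the start, the final form is 3.3 kcal/mol higher. The guess for end minus start, 3.5 kcal/mol, lay 0.2 kcal/mol too high. The ring then faces a barrier of 6.9 kcal/mol for the way back.

A: What do the ring and N6 do along the way?

B: At the top of the barrier the ring's puckering amplitude comes to 0.54 Å; it is 0.54 Å in the chair and 0.74 Å in the boat-like form. In the chair the angle sum at N6 is about 360°, at the top of the barrier 356°, in the boat-like form about 360°. The departure from flat about C7-N6 is about 10° at the top of the barrier.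

A: Does this step reach the ring's other chair?

B: The step stops short of the other chair, which was not computed. A chair with an axial group need not be the lower of the ring's two chairs.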